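I begin where the forecaster began, with two structures and nothing else: `C=CC[N+:7](=[CH2:3])[O-:2].O=C/[CH:9]=[CH:6]/C(F)(F)F>>C=CC[N:7]1[CH2:3][C@@H:9](C=O)[C@H:6](C(F)(F)F)[O:2]1`. The forecaster thought this was an electron-rich dipole meeting a doubly activated alkene. As drawn, from left to right, this step is a 1,3-dipolar cycloaddition of a nitrone to an alkene. Partner A is `C=CC[N+:7](=[CH2:3])[O-:2]`, which bears O2, C3 and N7, and partner B is `O=C/[CH:9]=[CH:6]/C(F)(F)F`, which bears C6 and C9.

I read the drawing before anything else. C3 is the methylene end of partner A. N7 carries the allyl group, and that group's double bond stays as drawn. C9 bears the formyl group and C6 bears the trifluoromethyl group. Two bonds form: C3-C9 and O2-C6. C3-N7 drops to a single bond. C9-C6 drops to a single bond. The product ring holds five atoms: O2, N7, C3, C9 and C6. I commit to that bond list and move on.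

Now the forecaster's reasoning on the height of the climb. It reasoned that the trifluoromethyl group and the aldehyde would both lower the acceptor orbital of the alkene. From that the forecaster expected a reduced barrier. It also thought that the stiffened alkene and the stereocentres building at C6 and C9 would add some cost.

Next, the two distances. The forecaster reasoned that the highest occupied orbital of partner A would be largest on oxygen. It expected the lowest unoccupied orbital of partner B to be largest on C6. The forecaster concluded that O2-C6 should be the shorter bond at the transition state and that C3-C9 should stay the longer one.

Last, the position of the transition state. The forecaster reasoned that ring formation would release energy and that the transition state would therefore be early.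

I turn to the calculation. It locates a saddle point with a single imaginary frequency of 380i cm-1. That saddle point is endo, with the formyl group s-cis to the reacting C9-C6 double bond, and its reacting atoms form a ring of five atoms.

I take the carbon-carbon contact now. The optimised structure has a C3-C9 distance of 2.24 Å at the transition state. The forecast of 2.30 Å for C3-C9 came out 0.06 Å too long, which counts as a hit.

The carbon-oxygen contact is my next stop. The same structure has an O2-C6 distance of 1.88 Å. The forecast of 2.02 Å for O2-C6 came out 0.14 Å too long, which counts as a hit. The product ring ends up with a C3-C9 distance of 1.56 Å at the product end of the path and an O2-C6 distance of 1.43 Å.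

Distances are one measure, and I want a second. I need a yardstick for bonding: the bond orders are of Wiberg's kind, in the IAO basis and the charges are IAO charges, at B3LYP-D3(BJ)/def2-SVP. How far have the new bonds come? The saddle point carries a C3-C9 bond order of 0.34 at the transition state and an O2-C6 bond order of 0.49. The old bonds stand at a C3-N7 bond order of 1.42, a C9-C6 bond order of 1.34 and an N7-O2 bond order of 1.17. C3-C9 has made 33% of its change in bond order, and O2-C6 has made 47% of its change in bond order. The two forming bonds have made 40% of their change in bond order on average.

On the position of the saddle point, the blind forecast that the transition state would be early does not hold: the transition state is central. Along the path the bonds change in one stage. What does the motion across the saddle look like? C3-C9 makes up 52% of the stretching of the two forming bonds in the imaginary mode, and O2-C6 makes up 48% of the stretching of the two forming bonds in the imaginary mode.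

Which way does charge move? Partner A has given up 0.16 e of charge at the transition state, and partner B has taken up 0.16 e of charge at the transition state. I check this atom by atom. O2 starts with a charge of -0.48 e on O2 at the reactant end of the path and then has a charge of -0.38 e on O2 at the transition state. C9 starts with a charge of -0.20 e on C9 at the reactant end of the path and then has a charge of -0.26 e on C9 at the transition state.

The frontier orbitals come next. The calculation places the HOMO of partner A at -6.1 eV at B3LYP-D3(BJ)/def2-SVP and the LUMO of partner B at -2.8 eV at B3LYP-D3(BJ)/def2-SVP. The gap from the HOMO of partner B to the LUMO of partner A at B3LYP-D3(BJ)/def2-SVP, 7.1 eV, is larger than the gap from the HOMO of partner A to the LUMO of partner B at B3LYP-D3(BJ)/def2-SVP, 3.3 eV.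

Only the energies remain. Unless something else is named, an energy here is an electronic energy at ωB97M-V/def2-TZVP on geometries from B3LYP-D3(BJ)/def2-SVP in the gas phase and a barrier is counted from the separated molecules. The step as drawn comes with a reaction energy of -36.1 kcal/mol in electronic energy between the separate, relaxed molecules of the two sides at ωB97M-V/def2-TZVP//B3LYP-D3(BJ)/def2-SVP in the gas phase. Now I take the heights of the climb one at a time. The calculation also offers a 4.1 kcal/mol barrier in electronic energy above the separated molecules at B3LYP/6-31G(d)//B3LYP-D3(BJ)/def2-SVP in the gas phase. Next comes a 7.7 kcal/mol barrier in electronic energy above the complex of the two partners at ωB97M-V/def2-TZVP//B3LYP-D3(BJ)/def2-SVP in the gas phase. The height I have been working toward is a 0.8 kcal/mol barrier in electronic energy above the separated molecules at ωB97M-V/def2-TZVP//B3LYP-D3(BJ)/def2-SVP in the gas phase. The blind forecast of 13.5 kcal/mol for the barrier in electronic energy above the separated molecules at ωB97M-V/def2-TZVP//B3LYP-D3(BJ)/def2-SVP in the gas phase came out 12.7 kcal/mol too high.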